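Which bonds have to be made and which broken in `CC(=O)/[CH:1]=[CH:6]/[CH2:2][O:7][C:8](N(C)C)=[CH2:5]>>CC(=O)[C@H:1]([CH2:5][C:8](N(C)C)=[O:7])[CH:6]=[CH2:2]`?

C5-C1 has to form and O7-C2 has to break. The step drawn here, read from left to right, is a Claisen-type [3,3]-sigmatropic rearrangement of an allyl vinyl or allyl aryl ether, sulfide or amine.

The reactant is an open chain. At one end stands C5, a methylene carbon double-bonded to C8. C8 carries a dimethylamino group and O7, and O7 links it to the methylene carbon C2. C2 is bonded to C6, which carries one hydrogen and is double-bonded to C1. C1 carries one hydrogen and an acetyl group.

In the product, C8-O7 rises to a double bond and C5-C8 drops to a single bond. C8 is the carbonyl carbon of a dimethylamide group, and C5 is a methylene link between C8 and C1. C2-C6 rises to a double bond and C6-C1 drops to a single bond. C6 and C2 form a vinyl group on C1, with C2 as its methylene end. C1 bears four different groups: hydrogen, acetyl, vinyl and the methylene carbon C5. It is a stereocentre, drawn with one definite configuration.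

One level serves throughout, B3LYP-D3(BJ)/def2-SVP, and the energies are electronic; every barrier is taken from the reactant at its lowest located minimum; no structure was relaxed in a solvent model: each such model acts on the gas-phase geometries as they are. This step's barrier is 18.7 kcal/mol in the gas phase and 18.6 kcal/mol in a conductor-like polarizable continuum model of acetonitrile; the shift with the change of medium is -0.1 kcal/mol. In the class as counted, 2,229 steps, a median shift of -1.2 kcal/mol is found, and a span of -2.1 kcal/mol to -0.2 kcal/mol for eight of ten; this step is one of the counted; it lies above that span. Should a further step of the class come up, its barrier in the gas phase less 1.2 kcal/mol stands for the one in the conductor-like model of acetonitrile, in most cases within 1.0 kcal/mol, the farthest that the span runs from its median; what the margin covers is the shift's spread among the counted steps, not a model's error; the margin of this class is larger than half of its median shift (1.0 kcal/mol against 1.2 kcal/mol): in eight of ten counted steps the barrier shifts the same way, by -2.1 kcal/mol at one end and -0.2 kcal/mol at the other. On the present step 18.7 kcal/mol less 1.2 kcal/mol comes out at 17.5 kcal/mol; the calculation in the conductor-like model of acetonitrile gives 18.6 kcal/mol; the gap, 1.1 kcal/mol, lies outside the margin; without the 1.2 kcal/mol of the rule the gap is 0.1 kcal/mol, the smaller of the two: here the 1.2 kcal/mol takes the estimate further off.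

How often such an estimate holds was counted on some computed cases of the class; for further cases it may hold less often.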